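Which groups sit at the reacting atoms? In `C[C:7]1=[C:3](c2ccc(F)cc2)[CH2:4][C:9](=O)[O:5][CH2:8]1>>C[C:7]([C:3](c1ccc(F)cc1)=[CH2:4])=[CH2:8].O=[C:9]=[O:5]`, C7 carries a methyl group and C3 a fluorophenyl group with its fluorine para to the point of attachment, and these two carbons share the ring double bond. C4 and C8 are methylene groups, each with two hydrogens. C4 stands between C3 and the carbonyl carbon C9, and C8 stands between C7 and the ring oxygen O5.

The step drawn here, read from left to right, is a retro-hetero-Diels-Alder loss of carbon dioxide from a 3,6-dihydro-2-pyranone to a diene.

What makes up the ring? Six atoms close it, in the sequence C7, C3, C4, C9, O5, C8. C9 and O5 are the ester group held inside the ring. C9 bears a carbonyl oxygen outside the ring, which has no label and stays on C9 in the product. O5 is bonded to C9 and to C8.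

Which bonds are lost? Two single bonds of the ring break. C4-C9 breaks, between a methylene carbon and the carbonyl carbon. C8-O5 breaks, between the other methylene carbon and the ring oxygen. These two bonds flank O5-C9, so C9 and both of its oxygens come away as one molecule.

Which bonds change their order? C4-C3 rises to a double bond, and so does C7-C8. C3-C7 drops to a single bond. O5-C9 rises to a double bond.

What is new in the products? The ring is gone. The diene `[CH2:8]=[C:7](C)[C:3](=[CH2:4])c1ccc(F)cc1` ends in two methylene termini, C4 and C8, and its inner carbons C3 and C7 still bear the fluorophenyl and methyl groups. C9 and its two oxygens make up `O=C=O`.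

B3LYP-D3(BJ)/def2-SVP, gas phase, for energies, geometries and harmonic frequencies alike; in this class one molecule passes through the saddle point, and both barriers count from the reactant at its lowest located minimum. Added here is the change in zero-point energy, the energy that a molecule's vibrations keep even at absolute zero. The barrier goes from 37.7 kcal/mol in electronic energy to 35.5 kcal/mol with zero-point energy: by -2.2 kcal/mol. Four in five of 491 counted reactions of the class show a correction from -2.8 kcal/mol to -2.1 kcal/mol, median -2.5 kcal/mol. Taking 2.5 kcal/mol off the electronic barrier of each of these reactions gave the one with zero-point energy to within 0.4 kcal/mol in at least four cases in five: the margin to keep. What the median correction gives here, 35.2 kcal/mol, misses the computed 35.5 kcal/mol by 0.3 kcal/mol: inside the margin.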